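In `Cl[C:7]1=[CH:4]C[CH:1]=[CH:9]1.C/[N:6]=[CH:5]/C1OCCO1>>C[N:6]1[C@@H:4]2C[C@@H:1]([CH:9]=[C:7]2Cl)[C@@H:5]1C1OCCO1` two bonds have to be made, C1-C5 and C4-N6. The drawing shows no bond breaking outright. C5-N6 drops to a single bond. Inside the five-membered ring, C7-C4 and C1-C9 drop to single bonds, and C9-C7 rises to a double bond. The chlorine stays on C7 throughout.

The step drawn here, read from left to right, is a hetero-Diels-Alder reaction of a diene with a heterodienophile.

What does the structure at the top of the path look like? The saddle point and the minima on both sides were optimised at B3LYP-D3(BJ)/def2-SVP in gas phase. At the saddle point the reacting atoms form a ring of six atoms, and the shape is exo.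

How high does that saddle point lie? What follows is electronic energy at B3LYP-D3(BJ)/def2-SVP in the gas phase, with each barrier counted from the separated molecules, wherever nothing else is named. For this step the calculation finds a barrier that comes to 13.8 kcal/mol in electronic energy above the separated molecules at B3LYP-D3(BJ)/def2-SVP in the gas phase.

Is that height a property of the step alone, or does it belong to the level as well? Three other levels can answer this, each as a single point on the optimised structures. The first single point yields a barrier that comes to 27.0 kcal/mol in electronic energy above the separated molecules at B3LYP/6-31G(d)//B3LYP-D3(BJ)/def2-SVP in the gas phase. The second, on the same basis set, brings a barrier that comes to 14.3 kcal/mol in electronic energy above the separated molecules at B3LYP-D3(BJ)/6-31G(d)//B3LYP-D3(BJ)/def2-SVP in the gas phase. The third stands at a barrier that comes to 18.0 kcal/mol in electronic energy above the separated molecules at M06-2X/6-311+G(d,p)//B3LYP-D3(BJ)/def2-SVP in the gas phase.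

What about the two ends of the path, the separated molecules and the bicyclic product? The geometry's own level assigns the step a -24.6 kcal/mol reaction energy in electronic energy between the separate, relaxed molecules of the two sides at B3LYP-D3(BJ)/def2-SVP in the gas phase. The first single point assigns it a -11.1 kcal/mol reaction energy in electronic energy between the separate, relaxed molecules of the two sides at B3LYP/6-31G(d)//B3LYP-D3(BJ)/def2-SVP in the gas phase. From the second comes a -22.9 kcal/mol reaction energy in electronic energy between the separate, relaxed molecules of the two sides at B3LYP-D3(BJ)/6-31G(d)//B3LYP-D3(BJ)/def2-SVP in the gas phase. The third closes the series with a -24.0 kcal/mol reaction energy in electronic energy between the separate, relaxed molecules of the two sides at M06-2X/6-311+G(d,p)//B3LYP-D3(BJ)/def2-SVP in the gas phase.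

One question remains: how far does each barrier stand from the value at the level of the geometry? Take the levels in the same order. For the first, with B3LYP-D3(BJ)/def2-SVP as the reference, B3LYP/6-31G(d)//B3LYP-D3(BJ)/def2-SVP gives a barrier, counted from the separated molecules, that is 13.2 kcal/mol higher, in electronic energy in the gas phase. For the second, with B3LYP-D3(BJ)/def2-SVP as the reference, B3LYP-D3(BJ)/6-31G(d)//B3LYP-D3(BJ)/def2-SVP moves the barrier, counted from the separated molecules, by no more than 0.5 kcal/mol, in electronic energy in the gas phase: the two values count as about the same. For the third, with B3LYP-D3(BJ)/def2-SVP as the reference, M06-2X/6-311+G(d,p)//B3LYP-D3(BJ)/def2-SVP gives a barrier, counted from the separated molecules, that is 4.2 kcal/mol higher, in electronic energy in the gas phase.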